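Start with what sits on the drawn molecules. `CC[C:1]1=[CH:5][CH:9]=[CH:8]C1` is a five-membered ring with an ethyl group on C1, and C1 is one end of the diene that runs through C5 and C9 to C8. The other end, C8, carries a hydrogen, and a methylene group links C8 back to C1 to close the ring. The partner, `N#C/[CH:7]=[CH:3]/C#N`, is a trans alkene with a cyano group and a hydrogen on each of its two carbons, C7 and C3. The ethyl group therefore stands directly on one reacting atom, and each alkene carbon brings its own cyano group to the new ring.

Two bonds must form: C1-C7 and C8-C3. In the same step C5-C9 rises to a double bond, and C1-C5, C9-C8 and C7-C3 each drop to a single bond. The reacting atoms form a ring of six atoms at the transition state. Written out with labels, the reaction is `CC[C:1]1=[CH:5][CH:9]=[CH:8]C1.N#C/[CH:7]=[CH:3]/C#N>>CC[C@:1]12C[C@H:8]([CH:9]=[CH:5]1)[C@H:3](C#N)[C@H:7]2C#N`. In the product, C1 is bonded to the ethyl group, C5, C7 and the methylene carbon, while C8 is bonded to C3, C9 and that methylene carbon and keeps its hydrogen.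

Both paths make these bonds from the same two molecules. The fork lies in the arrangement at C3 and C7: path 2 leads to `CC[C@@:1]12[CH:5]=[CH:9][C@@H:8](C1)[C@H:3](C#N)[C@H:7]2C#N` and path 1 leads to `CC[C@@:1]12[CH:5]=[CH:9][C@@H:8](C1)[C@@H:3](C#N)[C@@H:7]2C#N`. The two drawings differ in the handedness marked at C3 and C7 and nowhere else.

The forecaster reasoned that the paths would differ in how the ethyl group on C1 meets the substituent on its neighbour C7. It reasoned that path 1 would leave a mere hydrogen in the position that the ethyl group presses on, and that path 2 would put a cyano group there. The forecaster expected that path 1 would have the lower barrier.

Now the barriers. What follows is electronic energy at ωB97M-V/def2-TZVP on geometries from B3LYP-D3(BJ)/def2-SVP in the gas phase wherever nothing else is named, with each barrier counted from the separated molecules. The blind forecast that path 1 would have the lower barrier does not hold: the barrier in electronic energy above the separated molecules at ωB97M-V/def2-TZVP//B3LYP-D3(BJ)/def2-SVP in the gas phase on path 2, 8.5 kcal/mol, and that on path 1, 8.2 kcal/mol, are about the same.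

With those barriers in hand, turn to the structures at the two saddle points. The bond orders are of Wiberg's kind, in the IAO basis, at B3LYP-D3(BJ)/def2-SVP. For the two new bonds on path 2, C1-C7 at the transition state of path 2, 2.33 Å, is longer than C8-C3, 2.13 Å. That structure has a synchronicity of 0.88 at the transition state of path 2, and the two forming bonds have made 38% of their change in bond order on average at the transition state of path 2.

Path 1 has 2.24 Å for C1-C7 and 2.20 Å for C8-C3 at the transition state of path 1. C8-C3 and C1-C7 are about equally far along at the transition state of path 1, with a synchronicity of 0.96 at the transition state of path 1. The two forming bonds have made 38% of their change in bond order on average at the transition state of path 1.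

Back to the choice between the two routes. Between them, the barrier in electronic energy above the separated molecules at ωB97M-V/def2-TZVP//B3LYP-D3(BJ)/def2-SVP in the gas phase of path 1 and that of path 2 lie 0.3 kcal/mol apart, which counts as about the same. Path 1 and path 2 lie too close to name a winner.

Where do the two transition states part? Take the new bonds one at a time. At the ethyl-bearing carbon, C1-C7 at the transition state of path 2, 2.33 Å, is longer than that bond at the transition state of path 1, 2.24 Å. At the other end of the diene, C8-C3 at the transition state of path 1, 2.20 Å, is longer than that bond at the transition state of path 2, 2.13 Å. How even is the pair of bonds on each path? The synchronicity at the transition state of path 1, 0.96, is larger than that at the transition state of path 2, 0.88. How far has each path come at its saddle point? The mean share of their change in bond order that the two forming bonds have made at the transition state of path 2, 38%, and that at the transition state of path 1, 38%, are about the same, and the transition state is early in both paths.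

What about the two products? The reaction energy in electronic energy between the separate, relaxed molecules of the two sides at ωB97M-V/def2-TZVP//B3LYP-D3(BJ)/def2-SVP in the gas phase on path 2, -34.3 kcal/mol, and that on path 1, -34.3 kcal/mol, are about the same. A second pair of barriers belongs beside the first: the barrier in electronic energy above the separated molecules at B3LYP-D3(BJ)/def2-SVP in the gas phase on path 2, 3.7 kcal/mol, and that on path 1, 3.9 kcal/mol, are about the same.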